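I look at the drawing first. The acetoxy member is `[CH2:3]=[C:1]([CH2:6][N+:4](C)(C)[O-:2])OC(C)=O`. The propanoyl member is `[CH2:3]=[C:1]([CH2:6][N+:4](C)(C)[O-:2])C(=O)CC`. Both carry the same skeleton. C1 stands at the centre, bonded to C3 and C6. C3 is a methylene end, joined to C1 by the double bond. C6 is a methylene group that holds N4. N4 bears two methyl groups and O2, with a formal plus on nitrogen and a formal minus on oxygen. The one thing that differs is the group on C1. It is attached through an ester oxygen in the acetoxy member and through a ketone carbon in the propanoyl member. The group stands next to C3 and C6, the two carbons that change partners.

Now the step, as drawn for the acetoxy member: `CC(=O)O[C:1](=[CH2:3])[CH2:6][N+:4](C)(C)[O-:2]>>CC(=O)O[C:1]([CH2:3][O:2][N:4](C)C)=[CH2:6]`. The propanoyl member runs the same way: `CCC(=O)[C:1](=[CH2:3])[CH2:6][N+:4](C)(C)[O-:2]>>CCC(=O)[C:1]([CH2:3][O:2][N:4](C)C)=[CH2:6]`. C3-O2 forms. C6-N4 breaks. C3-C1 drops to a single bond. C1-C6 rises to a double bond.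

What would the group do? The forecaster pictured O2 as a nucleophile attacking C3. It reasoned that the ketone would make C3 a more receptive carbon. It also expected negative charge at C1 to spread onto the carbonyl oxygen. The forecaster argued that the lone pair of the acetoxy oxygen would push electron density onto C3. That should make C3 less willing to accept O2. The forecaster expected the propanoyl member to have the lower barrier, and it guessed a size for the gap.

Here the level is ωB97M-V/def2-TZVP//B3LYP-D3(BJ)/def2-SVP in the gas phase, energies are told in electronic energy and a barrier is measured from the reactant at its lowest located minimum, save where something else is named. First, the order of the two members: the blind forecast that the propanoyl member would have the lower barrier holds: the barrier in electronic energy above the reactant at its lowest located minimum at ωB97M-V/def2-TZVP//B3LYP-D3(BJ)/def2-SVP in the gas phase for the propanoyl member, 17.3 kcal/mol, is lower than that for the acetoxy member, 27.2 kcal/mol. The blind forecast of 3.0 kcal/mol for the gap by which the propanoyl member would lie below the other, both barriers taken in electronic energy above the reactant at its lowest located minimum at ωB97M-V/def2-TZVP//B3LYP-D3(BJ)/def2-SVP in the gas phase, came out 6.9 kcal/mol too small. I write the difference down: the barrier in electronic energy above the reactant at its lowest located minimum at ωB97M-V/def2-TZVP//B3LYP-D3(BJ)/def2-SVP in the gas phase of the acetoxy member lies 9.9 kcal/mol above that of the propanoyl member. A second pair of barriers stands beside these: the barrier in electronic energy above the reactant at its lowest located minimum at B3LYP-D3(BJ)/def2-SVP in the gas phase for the propanoyl member, 10.0 kcal/mol, is lower than that for the acetoxy member, 15.7 kcal/mol. Where does the step end? The reaction energy in electronic energy between the reactant and the product, each at its lowest located minimum at ωB97M-V/def2-TZVP//B3LYP-D3(BJ)/def2-SVP in the gas phase for the propanoyl member, -10.6 kcal/mol, and that for the acetoxy member, -10.3 kcal/mol, are about the same.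

The transition states come next. Bond orders are Wiberg bond orders in the IAO basis and charges are IAO charges, at B3LYP-D3(BJ)/def2-SVP. The group stands between C3 and C6. The bonds to ask about are C6-N4 and C3-O2. At the transition state of the acetoxy member, C6-N4 is further along than C3-O2. C6-N4 and C3-O2 are about equally far along at the transition state of the propanoyl member. How evenly do they change? The synchronicity at the transition state of the acetoxy member, 0.66, is smaller than that at the transition state of the propanoyl member, 0.96. And where on the path does each member stand? The two members are about the same in the mean share of their change in bond order that the two forming and breaking bonds have made and the charge on N4, all at the transition state. The transition state is central in both members.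

I go to the charges on the reacting atoms, with C3 to begin. The charge on C3 at the transition state of the acetoxy member, -0.22 e, is more negative than that at the transition state of the propanoyl member, -0.13 e. Then O2. The charge on O2 at the transition state of the acetoxy member, -0.45 e, is more positive than that at the transition state of the propanoyl member, -0.48 e. Then C6. The charge on C6 at the transition state of the propanoyl member, -0.19 e, is more positive than that at the transition state of the acetoxy member, -0.30 e. Does the charge on C6 at the transition state go along with the barrier here?

In this pair the lower barrier in electronic energy above the reactant at its lowest located minimum at ωB97M-V/def2-TZVP//B3LYP-D3(BJ)/def2-SVP in the gas phase goes with the less negative charge on C6 at the transition state.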